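`[N-:2]=[N+:7]=[O:1].CCC(=O)[C:4](C)=[CH2:5]`

Let us look at what we have on the board. C4 carries a methyl group and the carbonyl carbon of the ketone. C5, its neighbour across the double bond, is a bare methylene end. In the other molecule N2 is the terminal nitrogen, N7 sits in the middle, and O1 is the opposite end. Here is the step: `[N-:2]=[N+:7]=[O:1].CCC(=O)[C:4](C)=[CH2:5]>>CCC(=O)[C@@:4]1(C)[N:2]=[N:7][O:1][CH2:5]1`.

The step drawn here, read from left to right, is a 1,3-dipolar cycloaddition of nitrous oxide to an alkene.

Reading across, N2-C4 and O1-C5 are the new bonds, and a five-membered ring closes through C4, C5, O1, N7 and N2. C5-C4 drops to a single bond, and so does O1-N7.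

What height should we put on this? The forecaster reasoned that the dipole was a weak and reluctant partner. The forecaster expected a high cost for breaking its strong terminal double bonds. The forecaster thought that neither end of it was strongly polarized. The ketone should make the alkene electron-poor, and the forecaster mistakenly thought that it should help N2 attack C4, though the ketone makes the far carbon, C5, the electrophilic end. The methyl group on C4 should push some density back in. The forecaster concluded that the barrier would sit above those of good dipoles.

For the whole step the forecaster reasoned that gaining two sigma bonds for two pi bonds would be favorable. It thought that the weak oxygen-nitrogen single bond and nitrogen-nitrogen double bond of the ring would take some of that back. Losing the conjugation of the ketone at C4 should cost a bit as well. The forecaster expected a moderately downhill step.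

Now we need a scale. The level is ωB97M-V/def2-TZVP//B3LYP-D3(BJ)/def2-SVP in the gas phase, the energies are given in electronic energy and a barrier is counted from the separated molecules, unless something else is named.

The calculation gives the saddle point a barrier of 28.8 kcal/mol above the separated molecules, in electronic energy at ωB97M-V/def2-TZVP//B3LYP-D3(BJ)/def2-SVP in the gas phase. The blind forecast of 29.0 kcal/mol for the barrier in electronic energy above the separated molecules at ωB97M-V/def2-TZVP//B3LYP-D3(BJ)/def2-SVP in the gas phase lies 0.2 kcal/mol over the calculated value and counts as a hit.

Next we walk through the kinds of energy at that same saddle point. With zero-point energy we reach a barrier of 29.8 kcal/mol above the separated molecules, in electronic energy with zero-point energy at ωB97M-V/def2-TZVP//B3LYP-D3(BJ)/def2-SVP in the gas phase. Enthalpy comes in with a barrier of 29.0 kcal/mol above the separated molecules, in enthalpy at ωB97M-V/def2-TZVP//B3LYP-D3(BJ)/def2-SVP in the gas phase. The harmonic free energy stands at a barrier of 41.1 kcal/mol above the separated molecules, in free energy (harmonic, 1 atm) at ωB97M-V/def2-TZVP//B3LYP-D3(BJ)/def2-SVP in the gas phase. Treating the low modes after Grimme leaves us a barrier of 41.2 kcal/mol above the separated molecules, in free energy (low modes after Grimme, 1 atm) at ωB97M-V/def2-TZVP//B3LYP-D3(BJ)/def2-SVP in the gas phase.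

For a free energy of dissolved molecules, the standard state is the reference concentration at which each species is counted, a unit molarity. On that footing we write a barrier of 39.3 kcal/mol above the separated molecules, in free energy (low modes after Grimme, 1 M) at ωB97M-V/def2-TZVP//B3LYP-D3(BJ)/def2-SVP in the gas phase. The harmonic counterpart is a barrier of 39.2 kcal/mol above the separated molecules, in free energy (harmonic, 1 M) at ωB97M-V/def2-TZVP//B3LYP-D3(BJ)/def2-SVP in the gas phase.

Up to now every zero has been the separated molecules. The two partners also form a complex at the reactant end of the path, and that minimum is a starting point of its own. Counted from there, we have a barrier of 30.8 kcal/mol above the complex of the two partners, in electronic energy at ωB97M-V/def2-TZVP//B3LYP-D3(BJ)/def2-SVP in the gas phase. The same complex gives a barrier of 33.2 kcal/mol above the complex of the two partners, in free energy (low modes after Grimme, 1 M) at ωB97M-V/def2-TZVP//B3LYP-D3(BJ)/def2-SVP in the gas phase.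

Where does the step lead? The path closes with a reaction energy that comes to -7.8 kcal/mol between the minima at the two ends of the path, in electronic energy at ωB97M-V/def2-TZVP//B3LYP-D3(BJ)/def2-SVP in the gas phase. The geometry level gives a reaction energy that comes to -1.7 kcal/mol between the minima at the two ends of the path, in electronic energy at B3LYP-D3(BJ)/def2-SVP in the gas phase. The two sides show a reaction energy that comes to -9.8 kcal/mol between the separate, relaxed molecules of the two sides, in electronic energy at ωB97M-V/def2-TZVP//B3LYP-D3(BJ)/def2-SVP in the gas phase. For the energy of the whole step, the blind forecast of -14.0 kcal/mol for the reaction energy in electronic energy between the separate, relaxed molecules of the two sides at ωB97M-V/def2-TZVP//B3LYP-D3(BJ)/def2-SVP in the gas phase lies 4.2 kcal/mol under the calculated value.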